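Let us start with what the forecaster had in front of it: the drawn structures, the bonds that change, the level, the medium and the question asked. It had not one number from the calculation, so no energy, no length and no orbital. You can take the same seat, because the drawing is all you need for now:

`COC(=O)[C:9]#[N+:6][N-:4]C.C1COC(C[C:7]#[CH:2])O1>>COC(=O)[c:9]1[n:6][n:4](C)[cH:2][c:7]1CC1OCCO1`

As drawn, from left to right, this step is a 1,3-dipolar cycloaddition of a nitrile imine to an alkyne.

Partner A is `C[N-:4][N+:6]#[C:9]C(=O)OC`, which bears N4, N6 and C9, and partner B is `[CH:2]#[C:7]CC1OCCO1`, which bears C2 and C7.

What can you read off the structures? Partner A is a chain of three atoms. C9 carries the ester group and is triply bonded to N6, which bears a formal plus charge. N4 bears the formal minus charge and carries the methyl group. Partner B has a triple bond between C7 and C2. C2 is the end of the chain and holds a hydrogen, while C7 carries a methylene group that leads to a five-membered ring with two oxygens. Two bonds form, C9-C7 and N4-C2, and the atoms C9, N6, N4, C2 and C7 close a ring of five. N6 takes no new bond. The ester group stays on C9, the methyl group stays on N4, and the side chain stays on C7.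

What would a mind make of this with no computer at hand? The forecaster reasoned that the dipole was high in energy and that the new ring would be strongly stabilising. It thought the ester group on C9 would make the dipole more reactive. From this the addition should be facile, with the barrier set mainly by the bending of the two partners. And the two new bonds? The forecaster thought that C9 was the softer end of the dipole. It argued that the methyl group and the lone pair would pull the nitrogen end back. C9-C7 was therefore expected to be the shorter of the two contacts at the transition state. The forecaster pictured an early transition state, with both forming bonds still long.

Now turn to the saddle point itself. The calculation locates it with a single imaginary frequency of 362i cm-1, and the path runs in one stage.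

How long is the carbon-carbon contact there? The optimised structure has a C9-C7 distance of 2.33 Å at the transition state. The forecast of 2.25 Å for C9-C7 was 0.08 Å too short, which counts as a hit.

And the contact from nitrogen to carbon? Here you find an N4-C2 distance of 2.42 Å. The forecast of 2.55 Å for N4-C2 was 0.13 Å too long, which counts as a hit.

For scale, the new ring closes with a C9-C7 distance of 1.43 Å at the product end of the path and an N4-C2 distance of 1.37 Å.

Lengths alone leave the bonding open, and you need a second measure: charges are IAO charges and bond orders are Wiberg bond orders in the IAO basis, at B3LYP-D3(BJ)/def2-SVP. The two new contacts stand at a bond order of 0.22 for C9-C7 at the transition state and a bond order of 0.19 for N4-C2. Within the old frameworks the same structure has a bond order of 1.51 for N6-N4, a bond order of 2.02 for C9-N6 and a bond order of 2.64 for C7-C2.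

How far along is the step at this point? C9-C7 has made 17% of its change in bond order, and N4-C2 has made 15% of its change in bond order. The two forming bonds have made 16% of their change in bond order on average. The blind forecast that the transition state would be early holds: this is an early transition state.

What about the two new bonds compared with each other? C9-C7 and N4-C2 are about equally far along at the transition state. And the motion across the saddle point? Of the stretching of the two forming bonds in the imaginary mode, C9-C7 makes up 66%, and of the stretching of the two forming bonds in the imaginary mode, N4-C2 makes up 34%.

Which pair of frontier orbitals stands closest? The gap from the HOMO of partner B to the LUMO of partner A at B3LYP-D3(BJ)/def2-SVP, 5.8 eV, is smaller than the gap from the HOMO of partner A to the LUMO of partner B at B3LYP-D3(BJ)/def2-SVP, 7.6 eV.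

Energies come next, and their terms are these: the level is ωB97M-V/def2-TZVP//B3LYP-D3(BJ)/def2-SVP in the gas phase, the energies are given in electronic energy and a barrier is counted from the complex of the two partners, unless something else is named. What does it cost to bend the two molecules into shape? Both partners pay, and the electronic distortion energy of partner A at B3LYP-D3(BJ)/def2-SVP in the gas phase, 12.2 kcal/mol, is larger than that of partner B, 6.9 kcal/mol. The balance looks like this: the 12.2 kcal/mol of electronic energy to distort partner A, the 6.9 kcal/mol of electronic energy to distort partner B and the electronic interaction energy of -16.5 kcal/mol between them add up to the barrier of 2.6 kcal/mol in electronic energy above the separated molecules at B3LYP-D3(BJ)/def2-SVP in the gas phase. Beside that stands a barrier of 15.6 kcal/mol at B3LYP-D3(BJ)/def2-SVP in the gas phase, in electronic energy, above the complex of the two partners. One caution: in a basis of this size each partner borrows the other's basis functions once the two are close, which lowers the complex and the transition state by a few kcal/mol against the separated molecules (basis-set superposition).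

What happens when a continuum surrounds the molecules? At B3LYP-D3(BJ)/def2-SVP, in electronic energy, the SMD (solvation model based on density) continuum model of toluene in place of the gas phase raises the barrier, counted from the separated molecules, by 2.1 kcal/mol. For the second medium, at B3LYP-D3(BJ)/def2-SVP, in electronic energy, the SMD (solvation model based on density) continuum model of acetonitrile in place of the gas phase raises the barrier, counted from the separated molecules, by 2.8 kcal/mol.

Now look past the saddle point to the far end of the path, where the whole step comes with a -107.5 kcal/mol reaction energy at ωB97M-V/def2-TZVP//B3LYP-D3(BJ)/def2-SVP in the gas phase, in electronic energy, between the minima at the two ends of the path.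

That leaves one question for you: how high is the climb itself? The calculation arrives at a barrier of 17.0 kcal/mol at ωB97M-V/def2-TZVP//B3LYP-D3(BJ)/def2-SVP in the gas phase, in electronic energy, above the complex of the two partners. The blind forecast of 12.0 kcal/mol for the barrier in electronic energy above the complex of the two partners at ωB97M-V/def2-TZVP//B3LYP-D3(BJ)/def2-SVP in the gas phase was 5.0 kcal/mol too low.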